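`FC(F)(F)c1cccc(-c2cc[n:8][c:9]([N:7]=[N+:3]=[N-:4])c2)c1`

C9 of the six-membered nitrogen ring carries the azide chain, bound through N7 and ending in N4, and directly beside C9 in that ring stands the ring nitrogen N8, which bears no substituent. An aryl ring with a trifluoromethyl group is attached to the ring carbon para to N8. The step as drawn is `FC(F)(F)c1cccc(-c2cc[n:8][c:9]([N:7]=[N+:3]=[N-:4])c2)c1>>FC(F)(F)c1cccc(-c2cc[n:8]3[n:4][n:3][n:7][c:9]3c2)c1`. As drawn, from left to right, this step is an azide-tetrazole ring closure. Reading the two sides against each other, N4 of the chain ends up bonded to the ring nitrogen: the new bond N8-N4 forms, while C9 and N7 stay joined. The aryl ring and its trifluoromethyl group are unchanged on both sides. The product holds a five-membered ring of four nitrogens and one carbon, fused to the six-membered ring.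

The saddle point and the minima on both sides were optimised at B3LYP-D3(BJ)/def2-SVP; each other level enters as a single point on those structures. How high is the barrier to this ring closure at each level? How far does each number stand from the one at the geometry's own level? And what energy separates the two sides? The level is B3LYP-D3(BJ)/def2-SVP in the gas phase and the energies are given in electronic energy, unless something else is named; a barrier is counted from the reactant at its lowest located minimum.

For the closure of N8-N4, the optimised saddle point carries a barrier of 20.7 kcal/mol in electronic energy above the reactant at its lowest located minimum at B3LYP-D3(BJ)/def2-SVP in the gas phase. The first single point changes the basis set alone and yields a barrier of 18.0 kcal/mol in electronic energy above the reactant at its lowest located minimum at B3LYP-D3(BJ)/6-31G(d)//B3LYP-D3(BJ)/def2-SVP in the gas phase. The next level shares its basis set with that one and yields a barrier of 21.3 kcal/mol in electronic energy above the reactant at its lowest located minimum at M06-2X/6-31G(d)//B3LYP-D3(BJ)/def2-SVP in the gas phase. The third returns to the basis set of the optimisation and yields a barrier of 20.9 kcal/mol in electronic energy above the reactant at its lowest located minimum at PBE0-D3(BJ)/def2-SVP//B3LYP-D3(BJ)/def2-SVP in the gas phase. The fourth carries a basis set of its own and yields a barrier of 20.2 kcal/mol in electronic energy above the reactant at its lowest located minimum at ωB97M-V/def2-TZVP//B3LYP-D3(BJ)/def2-SVP in the gas phase.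

Now the reaction energies, in the same order of levels. The optimised minima of the two sides give a reaction energy of 1.6 kcal/mol in electronic energy between the separate, relaxed molecules of the two sides at B3LYP-D3(BJ)/def2-SVP in the gas phase. The single point that changes the basis set alone yields a reaction energy of -1.7 kcal/mol in electronic energy between the separate, relaxed molecules of the two sides at B3LYP-D3(BJ)/6-31G(d)//B3LYP-D3(BJ)/def2-SVP in the gas phase. The level after it brings a reaction energy of -4.5 kcal/mol in electronic energy between the separate, relaxed molecules of the two sides at M06-2X/6-31G(d)//B3LYP-D3(BJ)/def2-SVP in the gas phase, and the one on the basis set of the optimisation brings a reaction energy of -2.7 kcal/mol in electronic energy between the separate, relaxed molecules of the two sides at PBE0-D3(BJ)/def2-SVP//B3LYP-D3(BJ)/def2-SVP in the gas phase. The final level brings a reaction energy of -3.9 kcal/mol in electronic energy between the separate, relaxed molecules of the two sides at ωB97M-V/def2-TZVP//B3LYP-D3(BJ)/def2-SVP in the gas phase.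

Each single point can now be set beside the geometry's own level, in the same order, for the barrier alone. For the change of basis set, going from B3LYP-D3(BJ)/def2-SVP to B3LYP-D3(BJ)/6-31G(d)//B3LYP-D3(BJ)/def2-SVP, in electronic energy in the gas phase, lowers the barrier, counted from the reactant at its lowest located minimum, by 2.8 kcal/mol. With the next level, going from B3LYP-D3(BJ)/def2-SVP to M06-2X/6-31G(d)//B3LYP-D3(BJ)/def2-SVP, in electronic energy in the gas phase, moves the barrier, counted from the reactant at its lowest located minimum, by 0.6 kcal/mol, which counts as about the same. For the level that returns to the basis set of the optimisation, going from B3LYP-D3(BJ)/def2-SVP to PBE0-D3(BJ)/def2-SVP//B3LYP-D3(BJ)/def2-SVP, in electronic energy in the gas phase, moves the barrier, counted from the reactant at its lowest located minimum, by 0.2 kcal/mol, which counts as about the same. Finally, going from B3LYP-D3(BJ)/def2-SVP to ωB97M-V/def2-TZVP//B3LYP-D3(BJ)/def2-SVP, in electronic energy in the gas phase, moves the barrier, counted from the reactant at its lowest located minimum, by 0.5 kcal/mol, which counts as about the same.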